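Look at `COC(=O)[c:1]1nc[cH:9][n:7][n:8]1` and begin with what sits on the reacting atoms: C1 carries the ester group and is bonded to N8, while C9 carries a hydrogen and is bonded to N7. N7 and N8 are bonded to each other. The ring has six atoms, three of them nitrogen. In `C[C:3]#[CH:5]`, C3 carries the methyl group and C5 carries a hydrogen. Here is the whole step as drawn: `COC(=O)[c:1]1nc[cH:9][n:7][n:8]1.C[C:3]#[CH:5]>>COC(=O)[c:1]1nc[cH:9][cH:5][c:3]1C.[N:7]#[N:8]`.

What has to happen? C1-C3 and C9-C5 form, C1-N8 and N7-C9 break, and N7 and N8 leave as dinitrogen.

The step drawn here, read from left to right, is a Diels-Alder reaction of a triazine or pyridazine with an alkyne in which dinitrogen leaves in the same kinetic step.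

From the saddle point the path followed at this level leads down to the aromatic ring and N2 and passes the bicyclic adduct's geometry without stopping at a minimum.

So what barrier might you expect from the structures alone? The forecaster reasoned that the ester group on C1 would make the ring a better acceptor. It thought this should help the alkyne donate electron density into the ring. The forecaster judged propyne a poor dienophile for want of a strong donor. It concluded that the barrier should still be a real climb.

And the energy of the whole step? The forecaster expected two gains: the new carbon-carbon bonds with a pyridine ring, and the release of dinitrogen with its strong triple bond. It judged the loss of the triazine ring a small cost beside them. It concluded that the reaction should run strongly downhill.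

How high is the climb, then? What follows is electronic energy at ωB97M-V/def2-TZVP on geometries from B3LYP-D3(BJ)/def2-SVP in the gas phase wherever nothing else is named, with each barrier counted from the separated molecules. The calculation finds a barrier in electronic energy above the separated molecules at ωB97M-V/def2-TZVP//B3LYP-D3(BJ)/def2-SVP in the gas phase that comes to 22.2 kcal/mol. The blind forecast of 27.0 kcal/mol for the barrier in electronic energy above the separated molecules at ωB97M-V/def2-TZVP//B3LYP-D3(BJ)/def2-SVP in the gas phase came out 4.8 kcal/mol too high.

That is one number for this saddle point, and you will meet others. Zero-point energy is the vibrational energy that a molecule keeps even at absolute zero. Bring it in and you arrive at a barrier in electronic energy with zero-point energy above the separated molecules at ωB97M-V/def2-TZVP//B3LYP-D3(BJ)/def2-SVP in the gas phase that comes to 23.3 kcal/mol. Move on to enthalpy and you have a barrier in enthalpy above the separated molecules at ωB97M-V/def2-TZVP//B3LYP-D3(BJ)/def2-SVP in the gas phase that comes to 22.5 kcal/mol.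

What happens with free energy? Here the saddle point stands at a barrier in free energy (harmonic, 1 atm) above the separated molecules at ωB97M-V/def2-TZVP//B3LYP-D3(BJ)/def2-SVP in the gas phase that comes to 36.0 kcal/mol. On the geometry level itself, going from electronic energy to free energy (harmonic, 1 atm) at B3LYP-D3(BJ)/def2-SVP in the gas phase raises the barrier, counted from the separated molecules, by 13.8 kcal/mol.

What of the low modes? The calculation arrives at a barrier in free energy (low modes after Grimme, 1 atm) above the separated molecules at ωB97M-V/def2-TZVP//B3LYP-D3(BJ)/def2-SVP in the gas phase that comes to 35.9 kcal/mol. And the standard state? Change it and you have a barrier in free energy (harmonic, 1 M) above the separated molecules at ωB97M-V/def2-TZVP//B3LYP-D3(BJ)/def2-SVP in the gas phase that comes to 34.1 kcal/mol. Make both changes and you reach a barrier in free energy (low modes after Grimme, 1 M) above the separated molecules at ωB97M-V/def2-TZVP//B3LYP-D3(BJ)/def2-SVP in the gas phase that comes to 34.0 kcal/mol.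

Where does the step lead?

The path shows a reaction energy in electronic energy between the minima at the two ends of the path at ωB97M-V/def2-TZVP//B3LYP-D3(BJ)/def2-SVP in the gas phase that comes to -100.0 kcal/mol. It also shows a reaction energy in electronic energy between the minima at the two ends of the path at B3LYP-D3(BJ)/def2-SVP in the gas phase that comes to -97.4 kcal/mol. The step has a reaction energy in electronic energy between the separate, relaxed molecules of the two sides at ωB97M-V/def2-TZVP//B3LYP-D3(BJ)/def2-SVP in the gas phase that comes to -103.2 kcal/mol. The blind forecast of -75.0 kcal/mol for the reaction energy in electronic energy between the separate, relaxed molecules of the two sides at ωB97M-V/def2-TZVP//B3LYP-D3(BJ)/def2-SVP in the gas phase came out 28.2 kcal/mol too high.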